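`CC(=O)/[CH:4]=[N+:8](\C)[CH2-:6].N#CC[CH:9]=[CH2:7]`

Two new bonds have to be made, and each joins one molecule to the other: C4-C7 forms, and C6-C9 forms. C7 and C9 are the alkene carbons of `[CH2:7]=[CH:9]CC#N`, and C7-C9 drops to a single bond, as does C4-N8 in the other molecule. C4 and C6 are the two carbons on N8 in `[CH2-:6]/[N+:8](C)=[CH:4]/C(C)=O`; C4 carries the acetyl group, and N8 carries a methyl group. No bond breaks.

The product `CC(=O)[C@@H]1C[C@@H](CC#N)CN1C` has a ring of five atoms, with an acetyl group, a cyanomethyl group and a methyl group on it.

As drawn, from left to right, this step is a 1,3-dipolar cycloaddition of an azomethine ylide to an alkene.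

The saddle point on the way to that ring has an exo shape, with the acetyl carbonyl group s-cis to the reacting C4-N8 double bond. How high does it stand? Is there one answer or several? Which way does each added term move the height, and by how much?

The bare count comes first, and its terms need fixing. What follows is electronic energy at ωB97M-V/def2-TZVP on geometries from B3LYP-D3(BJ)/def2-SVP in the gas phase wherever nothing else is named, with each barrier counted from the separated molecules. For this pair of molecules, the calculation finds a 2.0 kcal/mol barrier in electronic energy above the separated molecules at ωB97M-V/def2-TZVP//B3LYP-D3(BJ)/def2-SVP in the gas phase.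

Does the answer stay put once vibration enters? Zero-point energy is the energy of vibration that a molecule keeps even in its lowest state. With this term included, the saddle point has a 3.5 kcal/mol barrier in electronic energy with zero-point energy above the separated molecules at ωB97M-V/def2-TZVP//B3LYP-D3(BJ)/def2-SVP in the gas phase.

Enthalpy is the next kind of energy to ask about. The count in this kind of energy arrives at a 3.0 kcal/mol barrier in enthalpy above the separated molecules at ωB97M-V/def2-TZVP//B3LYP-D3(BJ)/def2-SVP in the gas phase.

Free energy comes next, taken in the harmonic treatment to begin with. What does this kind of energy do to the height? Going from electronic energy to free energy (harmonic, 1 atm) at B3LYP-D3(BJ)/def2-SVP in the gas phase raises the barrier, counted from the separated molecules, by 14.0 kcal/mol. The barrier in this kind of energy is a 16.1 kcal/mol barrier in free energy (harmonic, 1 atm) above the separated molecules at ωB97M-V/def2-TZVP//B3LYP-D3(BJ)/def2-SVP in the gas phase.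

How much hangs on the handling of the low modes? The count that treats those vibrations after Grimme delivers a 16.9 kcal/mol barrier in free energy (low modes after Grimme, 1 atm) above the separated molecules at ωB97M-V/def2-TZVP//B3LYP-D3(BJ)/def2-SVP in the gas phase.

One choice remains, the standard state, and it can be put to both treatments of the low modes. Where does each barrier stand once the reference is a concentration and the pressure reference is gone? The harmonic treatment gives a 14.2 kcal/mol barrier in free energy (harmonic, 1 M) above the separated molecules at ωB97M-V/def2-TZVP//B3LYP-D3(BJ)/def2-SVP in the gas phase. The treatment after Grimme, in that same standard state, yields a 15.0 kcal/mol barrier in free energy (low modes after Grimme, 1 M) above the separated molecules at ωB97M-V/def2-TZVP//B3LYP-D3(BJ)/def2-SVP in the gas phase.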